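`CC(=O)O[CH2:3][CH2:6][S@:7](C)=[O:1]>>CC(=O)O[CH:3]=[CH2:6].C[S:7][OH:1]`

`C[S@:7](=[O:1])[CH2:6][CH2:3]C(F)(F)F>>C[S:7][OH:1].FC(F)(F)[CH:3]=[CH2:6]`

Read from left to right, both reactions drawn here are of one class: each is a sulfoxide syn elimination.

Same in both the 2-acetoxyethyl member and the 3,3,3-trifluoropropyl member: the reactant is a methyl sulfoxide, with S7 carrying a methyl group and O1 and joined to a two-carbon chain through C6, a methylene carbon. C3 is the next carbon along and carries H3. H3-O1 forms and H3-C3 breaks. C6-S7 breaks in the same step, O1-S7 drops to a single bond, and C3-C6 rises to a double bond. The group on S7 is what differs, and inside that group the change sits on C3, an atom that loses a bond: an acetoxy oxygen stands there in the 2-acetoxyethyl member, a trifluoromethyl carbon in the 3,3,3-trifluoropropyl member. C3 is next to C6 and two bonds from S7. Both members give methanesulfenic acid, with the former H3 on O1. The second product is vinyl acetate from the 2-acetoxyethyl member, and an alkene with the trifluoromethyl group on C3 from the 3,3,3-trifluoropropyl member.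

The energies in both media rest on the geometries optimised in the gas phase; either member's barrier starts from the reactant at its lowest located minimum; at 1.0 kcal/mol or less a gap counts as too close to call; electronic energy and the level B3LYP-D3(BJ)/def2-SVP hold for every barrier here. In the gas phase the calculation gives 27.3 kcal/mol for the 2-acetoxyethyl member and 22.9 kcal/mol for the 3,3,3-trifluoropropyl member; between the two lies a gap of 4.4 kcal/mol, the 3,3,3-trifluoropropyl member being the lower. The 2-acetoxyethyl member comes to a barrier of 29.2 kcal/mol in a conductor-like polarizable continuum model of acetonitrile, the 3,3,3-trifluoropropyl member to one of 25.0 kcal/mol: the two lie 4.2 kcal/mol apart, and the 3,3,3-trifluoropropyl member has the lower barrier. The 2-acetoxyethyl member's barrier moves by +1.9 kcal/mol from the gas phase to the conductor-like model of acetonitrile, the 3,3,3-trifluoropropyl member's by +2.1 kcal/mol; the gap, the 3,3,3-trifluoropropyl member's barrier less the 2-acetoxyethyl member's, goes from -4.4 kcal/mol to -4.2 kcal/mol: a move of 0.2 kcal/mol. Taking the counted pairs of the class together, 74 pairs of 69 reactions, the median size of a barrier's move is 1.8 kcal/mol, that of a gap's move 0.5 kcal/mol; 1.5 kcal/mol or less holds for eight of ten gaps; 59 of the pairs have a gap that is called in the gas phase: in the conductor-like model of acetonitrile the order is kept in 53 of these, turned round in 2 and too close to call in 4; this pair is among those counted. Should a further pair of this class come up, carry the gap over from the gas phase to the conductor-like model of acetonitrile unchanged and allow 1.5 kcal/mol, which covers eight cases of ten; a single barrier is another matter: its median move, 1.8 kcal/mol, is at least twice the gap's, 0.5 kcal/mol; how true the continuum model is lies outside these numbers. For this pair the gap's move is 0.2 kcal/mol: within the 1.5 kcal/mol of eight in ten; the order of the two holds, with the 3,3,3-trifluoropropyl member the lower in the gas phase as in the conductor-like model of acetonitrile.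

How often such an estimate holds was counted on some computed cases of the class; for further cases it may hold less often.

Oxidised sulfur needs a larger basis than def2-SVP. On the same geometries the more reliable ωB97M-V/def2-TZVP gives gas-phase barriers of 39.0 kcal/mol for the 2-acetoxyethyl member and 33.9 kcal/mol for the 3,3,3-trifluoropropyl member.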